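What does "the barrier" mean for the step `COC(=O)[CH:5]=[N+:7]=[N-:6].CN(C)C(=O)[C:8]#[N:2]>>COC(=O)[C@@H:5]1[N:7]=[N:6][N:2]=[C:8]1C(=O)N(C)C`, and which numbers can be quoted for one and the same saddle point?

The bonds to be made are C5-C8 and N6-N2, and as drawn none breaks outright. Along the way C5-N7 drops to a single bond, and C8-N2 drops from a triple to a double bond. C5 carries the ester group and a hydrogen, while C8 carries the dimethylamide group. The formal charges on N7 and N6 are gone in the product, which holds a ring of five atoms: C5, N7, N6, N2 and C8. As drawn, from left to right, this step is a 1,3-dipolar cycloaddition of a diazo compound to a nitrile.

The saddle point is one structure, yet its height depends on the reference chosen and on the method used to evaluate it. That leaves three questions. How high does it stand above the starting materials? How does the answer change with the starting point of the count? What do other levels give on the same geometries?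

The height needs a convention. Here, energies are given in electronic energy at ωB97M-V/def2-TZVP//B3LYP-D3(BJ)/def2-SVP in the gas phase, unless something else is named, and a barrier is counted from the separated molecules. On that footing the step has a 19.9 kcal/mol barrier in electronic energy above the separated molecules at ωB97M-V/def2-TZVP//B3LYP-D3(BJ)/def2-SVP in the gas phase.

Two partners offer a second starting point, the complex that they form at the reactant end of the path. The same saddle point also has a 28.7 kcal/mol barrier in electronic energy above the complex of the two partners at ωB97M-V/def2-TZVP//B3LYP-D3(BJ)/def2-SVP in the gas phase. The distance between the two zeros can be read at the level of the geometry as well. Counted from the complex of the two partners the barrier in electronic energy at B3LYP-D3(BJ)/def2-SVP in the gas phase is 11.5 kcal/mol higher than counted from the separated molecules. The depth of the complex is no sharp number here: in a double-zeta basis close partners borrow each other's basis functions, and that lowers both the complex and the transition state by a few kcal/mol against the separated molecules.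

What happens when the zero stays at the separated molecules and the method of evaluation changes? The barrier in electronic energy above the separated molecules in the gas phase, always with the saddle point and the minima on both sides as optimised at B3LYP-D3(BJ)/def2-SVP, comes to 16.3 kcal/mol at B3LYP-D3(BJ)/def2-SVP, 20.4 kcal/mol at M06-2X/6-311+G(d,p), 22.8 kcal/mol at M06-2X/def2-TZVP, 18.5 kcal/mol at ωB97X-D/def2-SVP and 19.9 kcal/mol at ωB97M-V/def2-TZVP. Each of these values can be set beside the one from the level that produced the geometry. To begin with, set against B3LYP-D3(BJ)/def2-SVP, ωB97X-D/def2-SVP//B3LYP-D3(BJ)/def2-SVP raises the barrier, counted from the separated molecules, by 2.2 kcal/mol, both in electronic energy in the gas phase. Next, set against B3LYP-D3(BJ)/def2-SVP, M06-2X/6-311+G(d,p)//B3LYP-D3(BJ)/def2-SVP raises the barrier, counted from the separated molecules, by 4.1 kcal/mol, both in electronic energy in the gas phase. Finally, set against B3LYP-D3(BJ)/def2-SVP, M06-2X/def2-TZVP//B3LYP-D3(BJ)/def2-SVP raises the barrier, counted from the separated molecules, by 6.5 kcal/mol, both in electronic energy in the gas phase.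

Where does the step lead once the five-membered ring is closed? The path shows a reaction energy of -0.2 kcal/mol in electronic energy between the minima at the two ends of the path at ωB97M-V/def2-TZVP//B3LYP-D3(BJ)/def2-SVP in the gas phase. The path also shows a reaction energy of 5.3 kcal/mol in electronic energy between the minima at the two ends of the path at B3LYP-D3(BJ)/def2-SVP in the gas phase.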